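`[H]/[O+]=[C-:6]/[N:8](N)/[C:5](N)=N/O`

Student: In this rearrangement, how do I follow what the atoms do on the way from one structure to the other, and how high is the climb?

Tutor: Start with the bonds. One bond has to be made, C6-C5, and one has to be broken, C5-N8. Nothing else on the list of bonds made or broken. Now look at where these three atoms stand in the reactant, `[H]/[O+]=[C-:6]/[N:8](N)/[C:5](N)=N/O`. N8 is the middle atom: it is bonded to C6 on one side and to C5 on the other, and it also carries an amino group. C6 is drawn with a negative formal charge, next to a protonated oxygen drawn with a positive one. C5 bears an amino group and is doubly bonded to a nitrogen that carries a hydroxyl group.

In the product, `N[C:5](=N\O)/[C:6](O)=[N:8]/N`, C5 has kept its amino group and its double bond to nitrogen, but it now hangs on C6. C6 carries a hydroxyl group and is doubly bonded to N8, and the formal charges are gone. So the whole carbon fragment around C5 moves from N8 to its neighbour C6.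

That leaves us with questions. Where on the path does the transition state lie? How high is it? Does the path run in one sweep or with a pause?

We need two conventions as we go. On energies, what follows is electronic energy at B3LYP-D3(BJ)/def2-SVP in the gas phase wherever nothing else is named, with each barrier counted from the minimum at the reactant end of the path. On bonding, the bond orders are of Wiberg's kind, in the IAO basis.

Now walk along the path and keep your eye on the distance between C6 and C5, and on the bond that still holds C5 to N8. The calculation finds that at 25% of the stretch of the path in which the bonds change the electronic energy at B3LYP-D3(BJ)/def2-SVP in the gas phase is 23.9 kcal/mol above the minimum at the reactant end of the path, with C6-C5 at 2.13 Å (bond order 0.08), C5-N8 at 1.45 Å (0.93).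

The next thing to look for is the top. As to its place, the transition state lies at 55% of the stretch of the path in which the bonds change. Look at both lengths and both bond orders there: at 55% of the stretch of the path in which the bonds change the electronic energy at B3LYP-D3(BJ)/def2-SVP in the gas phase is 38.8 kcal/mol above the minimum at the reactant end of the path, with C6-C5 at 1.72 Å (bond order 0.55), C5-N8 at 1.63 Å (0.61). If you ask where each bond passes the middle of its own change, C6-C5 reaches half of its change at 54% of the stretch of the path in which the bonds change, and C5-N8 reaches half of its change at 60% of that stretch. Judged by how far the bond changes have come, the transition state is central. On the question of a pause, the path has a single stage.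

The height of the climb is then a barrier in electronic energy above the minimum at the reactant end of the path at B3LYP-D3(BJ)/def2-SVP in the gas phase that comes to 38.8 kcal/mol. A single-point energy on the same geometries yields a barrier in electronic energy above the minimum at the reactant end of the path at ωB97M-V/def2-TZVP//B3LYP-D3(BJ)/def2-SVP in the gas phase that comes to 40.0 kcal/mol.

Finally go to the far end of the stretch and check what holds C5 now, and how distant N8 has become: at 99% of the stretch of the path in which the bonds change the electronic energy at B3LYP-D3(BJ)/def2-SVP in the gas phase is 6.7 kcal/mol above the minimum at the reactant end of the path, with C6-C5 at 1.51 Å (bond order 0.95), C5-N8 at 2.14 Å (0.05).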